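Which bonds have to be made and broken when you take `C[C:4](=[O:3])[O:7][C@@H:6](C(=O)C(F)(F)F)[CH3:2]>>C[C:4]([OH:3])=[O:7].O=C(C(F)(F)F)[CH:6]=[CH2:2]` from left to right? As drawn, from left to right, this step is an ester pyrolysis (syn elimination of an acid from a carboxylic or carbonic ester). You need one new bond, H2-O3, and you give up two, H2-C2 and C6-O7.

Start on the left. What is the reactant? It is an acetate ester: C4 is the carbonyl carbon, carrying a methyl group, a double bond to O3 and a single bond to O7. O7 is the ester oxygen, and it links C4 to C6. What does C6 carry? Four things: O7, one hydrogen, a trifluoroacetyl group and C2. As drawn, C6 is a stereocentre. C2 is a methyl carbon, and H2 is one of its three hydrogens.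

Which oxygen takes H2? It is O3, the carbonyl oxygen, and O7 is the one that leaves C6. Now look at the bonds that remain. C2-C6 rises to a double bond. O7-C4 rises to a double bond. C4-O3 drops to a single bond. At the saddle point the reacting atoms form a ring of six atoms: H2, O3, C4, O7, C6 and C2.

What do you find on the right? Two molecules. One is acetic acid, whose hydroxyl hydrogen is the former H2 on O3. The other is a vinyl ketone, in which C6 bears one hydrogen and the trifluoroacetyl group, and C2 is a methylene end.

Gas phase, electronic energies, barriers from the reactant at its lowest located minimum; the geometries come from B3LYP-D3(BJ)/def2-SVP. Between B3LYP-D3(BJ)/def2-SVP and B3LYP-D3(BJ)/def2-TZVP this step's barrier moves by -1.2 kcal/mol: from 47.1 kcal/mol to 45.9 kcal/mol. Among the 95 steps of its class computed alike the median move is -1.0 kcal/mol; between -1.9 kcal/mol and 0.0 kcal/mol lie eight of ten: this step lies inside that span. What to allow for on a next step of this class computed alike: 1.0 kcal/mol around the barrier at B3LYP-D3(BJ)/def2-SVP with the class's median added, as in eight of ten or more of these steps. For this step too the sum came within the allowance: 46.1 kcal/mol, 0.2 kcal/mol from its barrier at B3LYP-D3(BJ)/def2-TZVP; taken as it is, the barrier at B3LYP-D3(BJ)/def2-SVP misses that at B3LYP-D3(BJ)/def2-TZVP by 1.2 kcal/mol; this step is itself among the 95 steps counted.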